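`c1ccc(CC[C:5]#[CH:7])cc1.Cl[B:9](Cl)[Cl:2]`

What can be read off before any energy is known? C7 is the end of a triple bond and carries one hydrogen. C5, the other carbon of that bond, carries a chain of two methylene groups that ends in a phenyl ring, so the ring is joined to neither reacting carbon. B9 carries three chlorine atoms, and Cl2 is one of them. The reaction to examine is `c1ccc(CC[C:5]#[CH:7])cc1.Cl[B:9](Cl)[Cl:2]>>Cl[B:9](Cl)/[CH:7]=[C:5](/CCc1ccccc1)[Cl:2]`. C7-B9 forms, C5-Cl2 forms and B9-Cl2 breaks, and C7-C5 stands as a double bond in the product as drawn. As drawn, from left to right, this step is a haloboration of an alkyne, boron and the halogen adding to one side over four centres.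

A sceptic asks what "the barrier" of this step refers to. How high is the saddle point, in which kind of energy, and above which starting point? One convention comes ahead of any number: barriers are counted from the separated molecules; unless something else is named they are given in electronic energy, in the gas phase, at ωB97M-V/def2-TZVP//B3LYP-D3(BJ)/def2-SVP. For this saddle point the calculation gives a barrier of 8.6 kcal/mol in electronic energy above the separated molecules at ωB97M-V/def2-TZVP//B3LYP-D3(BJ)/def2-SVP in the gas phase.

Is a bare electronic energy enough? The vibrations have to be brought in, and zero-point energy is the place to begin. That kind of energy yields a barrier of 9.1 kcal/mol in electronic energy with zero-point energy above the separated molecules at ωB97M-V/def2-TZVP//B3LYP-D3(BJ)/def2-SVP in the gas phase. What about heat content? Enthalpy yields a barrier of 8.7 kcal/mol in enthalpy above the separated molecules at ωB97M-V/def2-TZVP//B3LYP-D3(BJ)/def2-SVP in the gas phase.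

The free energy of activation is the Gibbs free energy of the saddle point minus that of the starting point, at a stated temperature and standard state. The harmonic treatment yields a barrier of 21.6 kcal/mol in free energy (harmonic, 1 atm) above the separated molecules at ωB97M-V/def2-TZVP//B3LYP-D3(BJ)/def2-SVP in the gas phase. Can the low modes be trusted to that treatment? The alternative for them yields a barrier of 22.4 kcal/mol in free energy (low modes after Grimme, 1 atm) above the separated molecules at ωB97M-V/def2-TZVP//B3LYP-D3(BJ)/def2-SVP in the gas phase. Does the standard state count as well? The harmonic treatment at the other standard state yields a barrier of 19.7 kcal/mol in free energy (harmonic, 1 M) above the separated molecules at ωB97M-V/def2-TZVP//B3LYP-D3(BJ)/def2-SVP in the gas phase. The low-mode treatment at that standard state yields a barrier of 20.5 kcal/mol in free energy (low modes after Grimme, 1 M) above the separated molecules at ωB97M-V/def2-TZVP//B3LYP-D3(BJ)/def2-SVP in the gas phase.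

One assumption remains untested: from where is all this counted? Up to here the zero has been the separated molecules. The two partners also form a complex, and that minimum at the reactant end of the path is a starting point of its own. In electronic energy this zero yields a barrier of 13.6 kcal/mol in electronic energy above the complex of the two partners at ωB97M-V/def2-TZVP//B3LYP-D3(BJ)/def2-SVP in the gas phase. In free energy, with the harmonic treatment and the same standard state, it yields a barrier of 16.6 kcal/mol in free energy (harmonic, 1 M) above the complex of the two partners at ωB97M-V/def2-TZVP//B3LYP-D3(BJ)/def2-SVP in the gas phase.

How far apart do the two zeros lie? Counted from the complex of the two partners the barrier in electronic energy at B3LYP-D3(BJ)/def2-SVP in the gas phase is 7.6 kcal/mol higher than counted from the separated molecules. Keep basis-set superposition in mind: with a double-zeta basis, partners that sit close use each other's basis functions, so the complex and the saddle point both come out a few kcal/mol too low relative to the separated molecules.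

Where does the step lead? The path has a reaction energy of -17.8 kcal/mol in electronic energy between the minima at the two ends of the path at B3LYP-D3(BJ)/def2-SVP in the gas phase. It also has a reaction energy of -16.4 kcal/mol in electronic energy between the minima at the two ends of the path at ωB97M-V/def2-TZVP//B3LYP-D3(BJ)/def2-SVP in the gas phase.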